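Bonds to make and break, by label, in `C=[CH:1]C.O=[C:5](O)[N:6](O)O>>C=[C:1](C)[C:5](=O)O.O[NH:6]O`: C1-C5 and H1-N6 form, C1-H1 and N6-C5 break. A carbon-carbon bond forms, a hydrogen-nitrogen bond forms, a carbon-hydrogen bond breaks and a carbon-nitrogen bond breaks: this pattern the step shares with the other members of its class, steps that start from two molecules, all from a public data set, all recomputed alike. Of a structure only the changing bonds, and which of them have an atom in common, decide on membership; 10 non-hydrogen atoms is the largest member's size. One molecule is propene, `C=[CH:1]C`. C1 is its central carbon: it carries a methyl group, a double bond to the methylene end, and H1, the hydrogen that changes partner. The other molecule, `O=[C:5](O)[N:6](O)O`, is a carbamic acid with two hydroxyl groups on nitrogen. C5 carries a carbonyl oxygen, a hydroxyl group and N6; N6 carries C5 and the two hydroxyl groups. Neither C5 nor N6 bears a hydrogen as drawn. Both molecules are neutral and open-chain as drawn. H1 passes from C1 to N6, and C5 passes from N6 to C1: the two molecules swap partners at these atoms. At the saddle point C1, C5, N6 and H1 form a ring of four atoms. C1-C5 is the new bond of `C=[C:1](C)[C:5](=O)O`, where C1 bears a carboxyl group in place of H1. H1-N6 is the new bond of `O[NH:6]O`, where N6 bears the former H1 and its two hydroxyl groups. Geometries from B3LYP-D3(BJ)/def2-SVP; on them electronic energies in the gas phase, barriers from the separated molecules. From B3LYP-D3(BJ)/def2-SVP to ωB97M-V/def2-TZVP this step's barrier goes from 69.2 kcal/mol to 77.1 kcal/mol: by +7.9 kcal/mol. Of its class 130 steps are computed alike: for them that move has a median of +4.6 kcal/mol, and eight of ten lie between +3.1 kcal/mol and +6.4 kcal/mol: this step lies over the upper end of that span. For a next step computed alike expect the barrier at ωB97M-V/def2-TZVP within 1.8 kcal/mol of its barrier at B3LYP-D3(BJ)/def2-SVP plus the class's median: the sum lay that near in eight of ten or more of the steps counted. If nothing is added, this step's barrier at B3LYP-D3(BJ)/def2-SVP is 7.9 kcal/mol off the one at ωB97M-V/def2-TZVP; the sum with the median, 73.8 kcal/mol, is 3.3 kcal/mol off, outside the allowance. This step is itself among the 130 steps counted.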